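In `CC(=O)c1cn[c:5]([N:8]=[N+:4]=[N-:2])[n:9]c1>>CC(=O)c1cn[c:5]2[n:8][n:4][n:2][n:9]2c1` one bond has to be made, N9-N2, and none has to be broken. C5-N8 gains double-bond character in the same step, and the computed bond orders also count N4-N2 among the bonds that change. The reactant is a pyrimidine ring with two substituents. An acetyl group stands on the ring carbon opposite C5, and an azide chain stands on C5 itself, joined through N8 and running on through N4 to the terminal nitrogen N2. As drawn, N4 bears a formal positive charge and N2 a formal negative one. C5 lies between two ring nitrogens, and N9 is one of them. Neither ring nitrogen carries a hydrogen or a substituent, and each has two neighbours. The two are equivalent as drawn, so closure at the other one leads to the same compound. The end of the chain has to reach back to a neighbour of C5, and that link turns the open chain into a ring. The new ring counts five atoms, C5, N8, N4, N2 and N9: one carbon and four nitrogens. The product is a tetrazole ring fused to the pyrimidine ring, and the two rings share C5 and N9. Counting neighbours gives the same account of the change: N2 goes from one neighbour to two, N9 goes from two to three, and C5, N8 and N4 keep the neighbours they had. Both formal charges are gone in the product as drawn. No atom is gained or lost, so reactant and product are isomers, and no bond of the acetyl group changes. Energies are electronic, at B3LYP-D3(BJ)/def2-SVP; the barrier is counted from the minimum at the reactant end of the path; each number in a solvent rests on single points at the gas-phase geometries and is set against the gas phase; 0.5 kcal/mol or less counts as about the same. The calculation gives this closure a barrier of 24.6 kcal/mol in the gas phase. With the conductor-like model, acetonitrile lowers the barrier by 1.6 kcal/mol; toluene lowers it by 0.8 kcal/mol. With SMD, acetonitrile lowers the barrier by 2.6 kcal/mol; toluene lowers it by 1.5 kcal/mol. The two continuum models part most for acetonitrile: SMD gives a barrier 1.0 kcal/mol lower than the conductor-like model. By charge is meant the IAO charge. The labelled atoms are the ring carbon C5, the ring nitrogen N9 and the azide nitrogens N8, N4 and N2, and the bonds that change at them are N9-N2, which forms, C5-N8, which gains double-bond character, and N4-N2, which changes its order. The labelled atoms bear 0.40 e less charge, whatever its sign, at the transition state than at the reactant end of the path. Of every 100 steps computed alike whose labelled atoms bear over 0.10 e less charge, signs aside, at the transition state, acetonitrile in the conductor-like model lowers the barrier in 31, leaves it about the same in 37 and raises it in 32: this step is one of the 31 with the lower barrier; in SMD acetonitrile lowers this step's barrier.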